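In the nitrile ylide `[CH:9]#[N+:5][CH2-:1]`, the two reacting carbons flank N5, which carries the formal positive charge: C9 is a terminal carbon with one hydrogen, triply bonded to N5, and C1 is a methylene carbon with the formal negative charge, singly bonded to N5. In the alkyne `COc1cccc([C:8]#[CH:7])c1`, C7 is the terminal carbon with one hydrogen, and C8 bears a phenyl ring that has a methoxy group meta to C8. The product drawn is `COc1cccc([C:8]2=[CH:7][CH:9]=[N:5][CH2:1]2)c1`. The step drawn here, read from left to right, is a 1,3-dipolar cycloaddition of a nitrile ylide to an alkyne. Two bonds form: C9-C7 joins the two hydrogen-bearing carbons, and C1-C8 joins the methylene carbon to the aryl-bearing alkyne carbon. C7-C8 drops to a double bond, and the carbon-nitrogen triple bond becomes a double bond. The new five-membered ring holds four carbons and one nitrogen and carries no formal charges; C8 bears the aryl group in it, and C1 remains a methylene carbon. On geometries from B3LYP-D3(BJ)/def2-SVP throughout: electronic energies in the gas phase, with barriers from the separated molecules. -5.9 kcal/mol: by so much this step's barrier moves from B3LYP/def2-SVP, 12.0 kcal/mol, to B3LYP-D3(BJ)/def2-SVP, 6.1 kcal/mol. That move has a median of -6.3 kcal/mol in its class (143 steps computed alike) and runs from -9.1 kcal/mol to -5.2 kcal/mol in eight of ten: this step lies inside that span. What carries over to a next step computed alike is the barrier at B3LYP/def2-SVP plus the class's median, with an allowance of 2.8 kcal/mol, as an estimate of the barrier at B3LYP-D3(BJ)/def2-SVP: of the steps counted, eight of ten or more bear that out. Left as it stands, this step's 12.0 kcal/mol at B3LYP/def2-SVP lies 5.9 kcal/mol from its barrier at B3LYP-D3(BJ)/def2-SVP; the class's median added gives a sum of 5.7 kcal/mol, 0.4 kcal/mol away: within the allowance. This step is one of the 143 steps counted.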